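The bonds to make and break in `COC(OC)[S@:5](C)=O.C[C:4](=[O:3])[O:8][OH:2]>>COC(OC)[S@:5](C)(=O)=[O:2].C[C:4]([OH:3])=[O:8]` are these: S5-O2 and H2-O3 form, O2-H2 and O2-O8 break. The step drawn here, read from left to right, is an oxidation of a sulfoxide to a sulfone by a peracid. The barrier is computed for the neutral sulfoxide and the neutral peracid in the gas phase, so it gives no rate, and this step alone does not show how a sulfoxide compares with its sulfide. The sulfoxide `COC(OC)[S@:5](C)=O` reacts at S5, a sulfur drawn as a stereocentre. S5 carries a double-bonded oxygen, a methyl group and a carbon that bears two methoxy groups and one hydrogen. In the peracid `C[C:4](=[O:3])[O:8][OH:2]`, C4 carries a methyl group, a double bond to O3 and a single bond to O8. O8 is joined to O2, and O2 carries H2. O2 is the oxygen handed over to the sulfur, and H2 is handed across to O3, the carbonyl oxygen of the same molecule. At C4, C4-O3 drops to a single bond and O8-C4 rises to a double bond. What is new in the sulfone `COC(OC)[S:5](C)(=O)=[O:2]` is a second double-bonded oxygen on S5, namely O2. What is new in the acid `C[C:4](=[O:8])[OH:3]` is a hydroxyl group at C4, made up of O3 and H2. Barriers from the separated molecules, in electronic energy, in the gas phase, on geometries optimised at B3LYP-D3(BJ)/def2-SVP. From B3LYP/def2-SVP to B3LYP-D3(BJ)/def2-SVP this step's barrier goes from 8.9 kcal/mol to 4.4 kcal/mol: by -4.5 kcal/mol. Its class, 44 steps computed alike, has a median of -4.5 kcal/mol for that change, with eight of ten from -5.2 kcal/mol to -3.3 kcal/mol: this step lies inside that span. Take the barrier at B3LYP/def2-SVP of a next step computed alike and add the median of its class; the barrier at B3LYP-D3(BJ)/def2-SVP should lie within 1.2 kcal/mol of that: in the class itself that held for eight of ten or more of the steps. With nothing added this step's barriers at B3LYP/def2-SVP and at B3LYP-D3(BJ)/def2-SVP lie 4.5 kcal/mol apart; once the median is added the distance is 0.0 kcal/mol (the sum: 4.4 kcal/mol): within the allowance. This step is itself among the 44 steps counted. B3LYP-D3(BJ)/def2-SVP puts this step's barrier too low: on the same geometries ωB97M-V/def2-TZVP gives 20.2 kcal/mol.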